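`C[Si](C)(C)O[C@H:1]([O:9][CH:2]=[CH2:4])[CH:6]=[CH2:5]`

Six atoms make up the ring in which the bonds change: C1, O9, C2, C4, C5 and C6, in that sequence around the ring, which has a chair shape at the transition state. In the reactant, `[CH2:4]=[CH:2][O:9][C@H:1]([CH:6]=[CH2:5])O[Si](C)(C)C`, this ring is open: the six atoms form a chain with C4 at one end and C5 at the other, and the ring closes between these two carbons. Both ends are terminal methylene carbons, each the outer carbon of a carbon-carbon double bond: C4 is double-bonded to C2, and C5 to C6. C2 carries one hydrogen and is joined to O9, so this part of the molecule is a vinyl group on oxygen. C6 also carries one hydrogen and is joined to C1. C1 is a stereogenic carbon with four different neighbours: one hydrogen, O9, C6, and another oxygen that carries the trimethylsilyl group. This trimethylsilyloxy group is the one substituent on the six atoms; every other open position on their carbons bears hydrogen.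

The labelled reaction is `C[Si](C)(C)O[C@H:1]([O:9][CH:2]=[CH2:4])[CH:6]=[CH2:5]>>C[Si](C)(C)O/[CH:1]=[CH:6]/[CH2:5][CH2:4][CH:2]=[O:9]`. In this step, the new bond C4-C5 forms and O9-C1 breaks. C2-O9 rises to a double bond, and so does C1-C6. C4-C2 drops to a single bond, as does C6-C5.

The product, `C[Si](C)(C)O/[CH:1]=[CH:6]/[CH2:5][CH2:4][CH:2]=[O:9]`, has no ring: it is an open chain of five carbons with O9 at one end. O9 is now the carbonyl oxygen of an aldehyde at C2. C4 and C5 are two linked methylene groups in the middle of the chain. The trimethylsilyloxy group stays on C1, now a carbon of the double bond to C6. This end of the product is a silyl enol ether. As drawn, the trimethylsilyloxy group on C1 and the methylene group C5 on C6 stand on opposite sides of that double bond.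

This reaction's class has a card, which rests on 43 reactions of our own computing; each is, as drawn, a Claisen-type [3,3]-sigmatropic rearrangement of an allyl vinyl or allyl aryl ether, sulfide or amine, and has a path that joins its two ends; all of them are computed here along the path that passes through a chair-shaped saddle point and forms the new stereogenic double bond in the (E) form, and start from a 4-substituted allyl vinyl ether. At ωB97M-V/def2-TZVP//B3LYP-D3(BJ)/def2-SVP in the gas phase, all energies are electronic; a barrier counts from the minimum at the reactant end of the path. On the card the middle eight tenths of the barriers run from 27.7 kcal/mol to 30.9 kcal/mol, around a median of 29.3 kcal/mol. As an estimate for a member left out, the median of the others has a mean absolute error of 1.2 kcal/mol; for 86% of the members it lies within two kcal/mol. Made without this reaction, the estimate is 29.3 kcal/mol. Its calculated barrier is 27.9 kcal/mol. That lies inside the span of the card's middle eight tenths. The estimate is 1.4 kcal/mol too high; this miss is about as large as the card's mean error, 1.2 kcal/mol. At the saddle point, for C4-C5 eight of ten of the card's reactions have 2.38 Å to 2.52 Å, the card estimates 2.48 Å, and the calculation gives 2.51 Å; for O9-C1 eight of ten of the card's reactions have 1.92 Å to 1.97 Å, the card estimates 1.95 Å, and the calculation gives 2.01 Å. The saddle point is central, judged by how far the bond changes have come.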